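Notes on one change, read off the drawings. The shared reactant is `[CH:4]#[N+:5][CH2-:8]`: C4 is the carbon end bearing hydrogen, C8 is the methylene end, and both are bound to N5. Its partner is one of two terminal alkynes, `C1COC([C:2]#[CH:1])O1` or `Fc1c(F)c(F)c([C:2]#[CH:1])c(F)c1F`. In each alkyne, C1 bears hydrogen and C2 bears the varied group. In the first, C2 is joined to a ring carbon flanked by two oxygens: this is the 1,3-dioxolan-2-yl member. In the second, C2 is joined to a benzene ring carrying five fluorines: this is the pentafluorophenyl member. The step as drawn for the first is `[CH:4]#[N+:5][CH2-:8].C1COC([C:2]#[CH:1])O1>>C1COC([C:2]2=[CH:1][CH2:8][N:5]=[CH:4]2)O1`. C4-C2 forms and C8-C1 forms. The product carries a five-membered ring. The varied group therefore sits directly on a reacting atom, with C1 next to it.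

The forecaster reasoned that the filled orbital of the shared reactant meeting the vacant orbital of the alkyne would govern the reaction. It argued that anything lowering that vacant orbital should speed the reaction. The forecaster judged the 1,3-dioxolan-2-yl group to be close to a plain alkyl group that could do little to that orbital. It expected the pentafluorophenyl ring to lower that orbital through conjugation. The forecaster concluded that the pentafluorophenyl member would have the clearly lower barrier, with a real gap between the two.

Energies first: barriers are counted from the complex of the two partners; unless something else is named they are given in electronic energy, in the gas phase, at ωB97M-V/def2-TZVP//B3LYP-D3(BJ)/def2-SVP. The blind forecast that the pentafluorophenyl member would have the lower barrier does not hold: the barrier in electronic energy above the complex of the two partners at ωB97M-V/def2-TZVP//B3LYP-D3(BJ)/def2-SVP in the gas phase for the 1,3-dioxolan-2-yl member, 9.5 kcal/mol, is lower than that for the pentafluorophenyl member, 11.7 kcal/mol. On the size of the gap, the blind forecast of 4.0 kcal/mol for the gap by which the pentafluorophenyl member would lie below the other, both barriers taken in electronic energy above the complex of the two partners at ωB97M-V/def2-TZVP//B3LYP-D3(BJ)/def2-SVP in the gas phase, came out 6.2 kcal/mol too large. Between the two members, the barrier in electronic energy above the complex of the two partners at ωB97M-V/def2-TZVP//B3LYP-D3(BJ)/def2-SVP in the gas phase of the 1,3-dioxolan-2-yl member lies 2.2 kcal/mol below that of the pentafluorophenyl member.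

Now the transition states themselves. By bond order is meant the Wiberg bond order in the IAO basis, by charge the IAO charge, at B3LYP-D3(BJ)/def2-SVP. Taking the two new carbon-carbon bonds and their outer carbons, the two members are about the same in the share of its change in bond order that C4-C2 has made, the share of its change in bond order that C8-C1 has made, the charge on C4 and the charge on C8, all at the transition state. Within the 1,3-dioxolan-2-yl member, C8-C1 and C4-C2 are about equally far along at the transition state of the 1,3-dioxolan-2-yl member. Along the path, the transition state is early in both members.

Next, the carbon carrying the varied group: the charge on C2 at the transition state of the pentafluorophenyl member, -0.05 e, is more positive than that at the transition state of the 1,3-dioxolan-2-yl member, -0.08 e. At its terminal neighbour, the charge on C1 at the transition state of the pentafluorophenyl member, -0.21 e, is more positive than that at the transition state of the 1,3-dioxolan-2-yl member, -0.25 e.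

Where does the step end? The reaction energy in electronic energy between the minima at the two ends of the path at ωB97M-V/def2-TZVP//B3LYP-D3(BJ)/def2-SVP in the gas phase for the 1,3-dioxolan-2-yl member, -95.1 kcal/mol, is lower than that for the pentafluorophenyl member, -91.6 kcal/mol.

For comparison, the calculation also comes to an 8.7 kcal/mol barrier in electronic energy above the complex of the two partners at B3LYP-D3(BJ)/def2-SVP in the gas phase for the 1,3-dioxolan-2-yl member. Beside it stands a 10.4 kcal/mol barrier in electronic energy above the complex of the two partners at B3LYP-D3(BJ)/def2-SVP in the gas phase for the pentafluorophenyl member.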